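How high is the barrier of this step, when one saddle point can be quoted as several numbers?

Start with the drawing: `[CH:8]#[N+:3][O-:6].O=C1C=C(Br)C(=O)[CH:2]=[CH:1]1>>O=C1C=C(Br)C(=O)[C@H:2]2[O:6][N:3]=[CH:8][C@@H:1]12`. C1 and C2 are the two ring carbons of the unsubstituted double bond, and each carries one hydrogen. Each of them stands next to a carbonyl carbon of the six-membered ring, and the bromine sits on the other ring double bond. In the other molecule, C8 carries one hydrogen and is bonded to N3, which bears the positive formal charge, while O6 bears the negative one. Two bonds form, C8-C1 and O6-C2, while C1-C2 drops to a single bond and C8-N3 drops from a triple to a double bond. The product carries a new five-membered ring of C8, N3, O6, C2 and C1. As drawn, from left to right, this step is a 1,3-dipolar cycloaddition of a nitrile oxide to an alkene.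

What can be reasoned from the structures alone? One would expect the two carbonyl groups and the bromine to lower the acceptor orbital of this double bond. The forecaster reasoned that the barrier should come out lower than for a plain alkene with this small dipole. It reasoned that the linear dipole and the flat alkene would need only a modest distortion. For the whole step the forecaster argued that trading two pi bonds for two sigma bonds should be strongly exothermic. It thought the lost conjugation with the carbonyl groups would take some of that back.

Now to the numbers, with one agreement first: unless the sentence names something else, read every energy as electronic energy at ωB97M-V/def2-TZVP on geometries from B3LYP-D3(BJ)/def2-SVP in the gas phase and every barrier as measured from the separated molecules. This saddle point has a barrier that comes to 11.0 kcal/mol above the separated molecules, in electronic energy at ωB97M-V/def2-TZVP//B3LYP-D3(BJ)/def2-SVP in the gas phase. The blind forecast of 11.0 kcal/mol for the barrier in electronic energy above the separated molecules at ωB97M-V/def2-TZVP//B3LYP-D3(BJ)/def2-SVP in the gas phase is exactly the calculated value and counts as a hit.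

Next comes the starting point of the count. Move the zero to the minimum at the reactant end, and the calculation finds a barrier that comes to 16.3 kcal/mol above the complex of the two partners, in electronic energy at ωB97M-V/def2-TZVP//B3LYP-D3(BJ)/def2-SVP in the gas phase. The distance between the two zeros is a quantity of its own. Counted from the complex of the two partners the barrier in electronic energy at B3LYP-D3(BJ)/def2-SVP in the gas phase is 6.8 kcal/mol higher than counted from the separated molecules. The depth of the complex is no sharp number here: in a double-zeta basis close partners borrow each other's basis functions, and that lowers both the complex and the transition state by a few kcal/mol against the separated molecules.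

Now keep the geometries and vary the method. The barrier in electronic energy above the separated molecules in the gas phase, always with the saddle point and the minima on both sides as optimised at B3LYP-D3(BJ)/def2-SVP, comes to 6.6 kcal/mol at B3LYP-D3(BJ)/def2-SVP, 6.0 kcal/mol at PBE0-D3(BJ)/def2-SVP, 7.9 kcal/mol at PBE0-D3(BJ)/def2-TZVP and 11.0 kcal/mol at ωB97M-V/def2-TZVP. Against the method of the geometries, from B3LYP-D3(BJ)/def2-SVP to PBE0-D3(BJ)/def2-SVP//B3LYP-D3(BJ)/def2-SVP the barrier, counted from the separated molecules, moves by 0.6 kcal/mol: the two values count as about the same; both barriers are in electronic energy in the gas phase. With the larger basis set of that second functional, from B3LYP-D3(BJ)/def2-SVP to PBE0-D3(BJ)/def2-TZVP//B3LYP-D3(BJ)/def2-SVP the barrier, counted from the separated molecules, rises by 1.3 kcal/mol; both barriers are in electronic energy in the gas phase.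

Swapping the medium is the last variation. First, at B3LYP-D3(BJ)/def2-SVP, in electronic energy, the SMD (solvation model based on density) continuum model of acetonitrile in place of the gas phase moves the barrier, counted from the separated molecules, by 0.6 kcal/mol: the two values count as about the same. Next, at B3LYP-D3(BJ)/def2-SVP, in electronic energy, a conductor-like polarizable continuum model of toluene in place of the gas phase moves the barrier, counted from the separated molecules, by 0.6 kcal/mol: the two values count as about the same. Finally, at B3LYP-D3(BJ)/def2-SVP, in electronic energy, the SMD (solvation model based on density) continuum model of toluene in place of the gas phase moves the barrier, counted from the separated molecules, by 0.9 kcal/mol: the two values count as about the same.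

Where does the step lead? The path closes with a reaction energy that comes to -35.3 kcal/mol between the minima at the two ends of the path, in electronic energy at ωB97M-V/def2-TZVP//B3LYP-D3(BJ)/def2-SVP in the gas phase. A second value stands beside it: a reaction energy that comes to -26.5 kcal/mol between the minima at the two ends of the path, in electronic energy at B3LYP-D3(BJ)/def2-SVP in the gas phase. The step also has a reaction energy that comes to -40.6 kcal/mol between the separate, relaxed molecules of the two sides, in electronic energy at ωB97M-V/def2-TZVP//B3LYP-D3(BJ)/def2-SVP in the gas phase. The blind forecast of -38.0 kcal/mol for the reaction energy in electronic energy between the separate, relaxed molecules of the two sides at ωB97M-V/def2-TZVP//B3LYP-D3(BJ)/def2-SVP in the gas phase lies 2.6 kcal/mol over the calculated value.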